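Let us start with what the forecaster could see, and what it could not. It had the drawn step on the board, `c1c[c:3]([O:6][CH2:8][CH:4]=[CH2:1])[cH:9][c:10](-c2ncco2)c1>>C1=C[C:3](=[O:6])[C@H:9]([CH2:1][CH:4]=[CH2:8])[C:10](c2ncco2)=C1`, along with the bonds that change, the level and the medium. It had no number of the calculation.

We read the left side first. The ring is a benzene ring, and its carbon C3 carries the ether oxygen O6. From O6 a chain of three carbons runs through C8 and C4 to the end carbon C1, with a double bond between C4 and C1. Next to C3 lies C9, which carries one hydrogen and sits between C3 and C10. C10 bears the oxazolyl group, which stays as it is on both sides of the arrow.

Now the right side. C9 holds a hydrogen and the chain, joined through C1, and O6 has become a carbonyl oxygen on C3. So C9-C1 forms and O6-C8 breaks. C3-O6 rises to a double bond, and so does C8-C4, while C4-C1 drops to a single bond. In the old ring, C9-C3 and C10-C9 each drop to a single bond. The atoms C9, C3, O6, C8, C4 and C1 make up the ring in which this happens, and C10 stands outside it.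

The step drawn here, read from left to right, is a Claisen-type [3,3]-sigmatropic rearrangement of an allyl vinyl or allyl aryl ether, sulfide or amine.

Let us follow the forecaster from here. The forecaster reasoned that the ring would give up its benzene-type stabilisation as it became a dienone. It argued that this loss would raise the barrier. The forecaster judged that a boat arrangement of the six reacting atoms would cost energy over a chair. It expected a further cost for bringing C1 onto C9, next to the oxazolyl group on C10. The forecaster thought that this group would also make C9 less nucleophilic. The forecaster concluded with a figure for the barrier and a distance for each of the two bonds. It pictured C9-C1 as long and O6-C8 as stretched at the transition state, and it judged that the geometry as a whole would be central.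

We turn to the calculation and take the energy of the climb. Before any energy we fix our terms: here the level is PBE0-D3(BJ)/def2-TZVP//B3LYP-D3(BJ)/def2-SVP in the gas phase, energies are told in electronic energy and a barrier is measured from the minimum at the reactant end of the path, save where something else is named. The transition state computed for this step is a boat; the chair lies lower in energy. For the climb to the saddle point of this step, the calculation gives a barrier that comes to 38.1 kcal/mol in electronic energy above the minimum at the reactant end of the path at PBE0-D3(BJ)/def2-TZVP//B3LYP-D3(BJ)/def2-SVP in the gas phase. The blind forecast of 39.0 kcal/mol for the barrier in electronic energy above the minimum at the reactant end of the path at PBE0-D3(BJ)/def2-TZVP//B3LYP-D3(BJ)/def2-SVP in the gas phase lies 0.9 kcal/mol over the calculated value and counts as a hit.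

Now the geometry of that saddle point, with the forming bond on the board. The optimised structure has C9-C1 at 2.25 Å at the transition state. The forecast of 2.25 Å for C9-C1 is exactly the calculated value and counts as a hit.

Then the breaking bond. On this side of the ring we have O6-C8 at 1.42 Å at the reactant end of the path and O6-C8 at 2.16 Å at the transition state. The forecast of 1.95 Å for O6-C8 is 0.21 Å shorter than the calculated value.

What remains is the look of the transition state, and for that we need one more convention: bond orders are Wiberg bond orders in the IAO basis and charges are IAO charges, at B3LYP-D3(BJ)/def2-SVP. On the oxygen end of the breaking bond we write a charge of -0.33 e on O6 at the reactant end of the path beside a charge of -0.45 e on O6 at the transition state. On its carbon end stand a charge of -0.04 e on C8 at the reactant end of the path and a charge of -0.15 e on C8 at the transition state.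

Let us go round the bonds next. The pair that forms and breaks carries C9-C1 with a bond order of 0.35 and O6-C8 with a bond order of 0.27. Along the chain and the oxygen we read C3-O6 with a bond order of 1.45, C8-C4 with a bond order of 1.52 and C4-C1 with a bond order of 1.43. In the old ring stand C9-C3 with a bond order of 1.19 and C10-C9 with a bond order of 1.23.

How far has each of the main pair come? C9-C1 stands at 37% of its change in bond order, while O6-C8 stands at 71% of its change in bond order. The two forming and breaking bonds have made 54% of their change in bond order on average, and the structure has a synchronicity of 0.69 at the transition state. The blind forecast that the transition state would be central holds: the transition state is central.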